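`CC(=O)[CH:3]=[N+:7]=[N-:1].COC(=O)C[C:2]#[CH:5]>>COC(=O)C[C:2]1=[CH:5][C@@H:3](C(C)=O)[N:7]=[N:1]1`

`[CH2:3]=[N+:7]=[N-:1].COC(=O)C[C:2]#[CH:5]>>COC(=O)C[C:2]1=[CH:5][CH2:3][N:7]=[N:1]1`

Each of the two reactions drawn here, read from left to right, is a 1,3-dipolar cycloaddition of a diazo compound to an alkyne.

What stays the same in both members is the alkyne: a terminal one, with a hydrogen on C5 and, on C2, a methylene that leads to a methyl ester. The diazo chain is shared too: C3, N7 and N1 in a row, with a positive formal charge on N7 and a negative one on N1. The bond changes are also common to both members. C3 joins C5 in a new C3-C5 bond, and N1 joins C2 in a new N1-C2 bond. Nothing breaks outright: C3-N7 drops to a single bond, and C5-C2 drops to a double bond. The one change is the group on C3. The acetyl member has an acetyl group there, its carbonyl carbon bonded straight to C3; the hydrogen member has a hydrogen in that spot. The changed group therefore sits directly on an atom of a forming bond. Each product is a five-membered ring of C2, C5, C3, N7 and N1, with double bonds at C5-C2 and N7-N1 and the ester side chain on C2. In the acetyl member's product, C3 holds one hydrogen and the acetyl group and is drawn as a stereocentre; in the hydrogen member's product, it holds two hydrogens.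

Two barriers that lie 1.0 kcal/mol or less apart count as too close to call; the energies at both levels rest on the geometries optimised at B3LYP-D3(BJ)/def2-SVP; every barrier below is an electronic energy in the gas phase; a barrier means, for both members, the height above the separated molecules. At B3LYP-D3(BJ)/def2-SVP the barrier is 11.2 kcal/mol for the acetyl member and 13.0 kcal/mol for the hydrogen member; the acetyl member's is the lower by 1.8 kcal/mol. The acetyl member's barrier stands at 15.0 kcal/mol and the hydrogen member's at 14.6 kcal/mol at B3LYP-D3(BJ)/def2-TZVP: 0.4 kcal/mol apart, and so too close to call. The acetyl member's barrier moves by +3.8 kcal/mol from B3LYP-D3(BJ)/def2-SVP to B3LYP-D3(BJ)/def2-TZVP, the hydrogen member's by +1.6 kcal/mol: the gap (the hydrogen member's barrier less the acetyl member's) goes from +1.8 kcal/mol to -0.4 kcal/mol and so moves by 2.2 kcal/mol. Across 407 counted pairs of 380 reactions in this class, a gap moves by 0.4 kcal/mol in the median where a barrier moves by 2.5 kcal/mol (sizes alone), and by 1.0 kcal/mol or less in eight pairs of ten; of the 282 pairs whose gap is called at B3LYP-D3(BJ)/def2-SVP, the order at B3LYP-D3(BJ)/def2-TZVP is the same in 247, the reverse in 1 and too close to call in 34; the count takes in this pair too. If a further pair of this class is in question, what the gap is at B3LYP-D3(BJ)/def2-SVP serves as the estimate at B3LYP-D3(BJ)/def2-TZVP, and eight of ten stay within 1.0 kcal/mol of that; a barrier by itself moves by 2.5 kcal/mol in the median, at least twice as far as a gap (0.4 kcal/mol); these numbers leave aside how near either level comes to the truth. For this pair the gap's move is 2.2 kcal/mol: beyond the 1.0 kcal/mol that covers eight cases of ten; the acetyl member has the lower barrier at B3LYP-D3(BJ)/def2-SVP; at B3LYP-D3(BJ)/def2-TZVP the two are too close to call.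

How often such an estimate holds was counted on some computed cases of the class; for further cases it may hold less often.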